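`FC(F)(F)[C:3]([CH:8]=[CH2:5])=[O:6].CCO[CH:4]=[CH2:2]`

A trifluoromethyl group sits on C3 and an ethoxy group sits on C4 in the step drawn as `FC(F)(F)[C:3]([CH:8]=[CH2:5])=[O:6].CCO[CH:4]=[CH2:2]>>CCO[C@@H:4]1[O:6][C:3](C(F)(F)F)=[CH:8][CH2:5][CH2:2]1`.

The step drawn here, read from left to right, is a hetero-Diels-Alder reaction of a heterodiene with an alkene.

What are the two molecules on the left? The ketone `[CH2:5]=[CH:8][C:3](=[O:6])C(F)(F)F` has C3 as its carbonyl carbon, double-bonded to O6. Besides the trifluoromethyl group, C3 carries a vinyl group, in which C8 bears one hydrogen and C5 is a methylene end. The ether `[CH2:2]=[CH:4]OCC` is ethyl vinyl ether: its oxygen links the ethyl group to C4, which bears one hydrogen and is double-bonded to the methylene end C2.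

What stands on the right? There is one molecule, `CCO[C@H:4]1[CH2:2][CH2:5][CH:8]=[C:3](C(F)(F)F)[O:6]1`, with a six-membered ring of C4, O6, C3, C8, C5 and C2. In it, C4 bears O6, the ethoxy oxygen and one hydrogen, and is drawn with one configuration. C3 bears O6 and the trifluoromethyl group. C5 and C2 are both methylene carbons.

Which bonds are new, and which are gone? Two bonds form: C5-C2 forms between the two methylene ends, and O6-C4 forms between the carbonyl oxygen and the ethoxy-bearing carbon. None of the drawn bonds is lost outright. On the ketone, C3-O6 drops to a single bond and C5-C8 drops to a single bond, while C8-C3 rises to a double bond. On the ether, C2-C4 drops to a single bond.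

All energies are electronic energies in the gas phase; a reaction energy is the difference between the separate, relaxed molecules of the two sides; both levels are run on one set of geometries, from B3LYP-D3(BJ)/def2-SVP.

From B3LYP-D3(BJ)/def2-SVP to B3LYP-D3(BJ)/def2-TZVP this step's reaction energy goes from -40.2 kcal/mol to -32.2 kcal/mol; that is a shift of +8.0 kcal/mol.

Over 174 counted steps of this class, the shift has a median of +7.1 kcal/mol, eight of ten from +6.6 kcal/mol to +7.9 kcal/mol; this step is among those counted and lies over that span.

As to a further step of the class, the estimate of the reaction energy at B3LYP-D3(BJ)/def2-TZVP is the value at B3LYP-D3(BJ)/def2-SVP plus 7.1 kcal/mol; the margin is 0.8 kcal/mol, as far as that span reaches from the median; the margin tells how well the one level can stand in for the other in this class, not how accurate either is.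

For this step the rule yields -40.2 kcal/mol plus 7.1 kcal/mol, that is -33.1 kcal/mol, against -32.2 kcal/mol at B3LYP-D3(BJ)/def2-TZVP; 0.9 kcal/mol apart, outside the margin.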